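Student: How would I work out, from the drawing alone, how high the barrier of this rearrangement is and where its transition state sits?

Here is the problem as it is set. Take the step `[H]/N=[C:4](\N)[NH:3][CH:9]=[C:8](C)C>>[H]/N=[C:4](\N)[C:8](C)(C)/[CH:9]=[N:3]/[H]`, in which one molecule gives one molecule. How high is the barrier, and where does the transition state sit between the two sides? For the convention of the answer, energies are given in electronic energy at B3LYP-D3/TZVP in the gas phase, unless something else is named, and a barrier is counted from the reactant as the data set optimised it on its own. The saddle point and the energies, at B3LYP-D3/TZVP, come from the RGD1 data set, which assigned the saddle point to this reaction with a trained classifier and reports no path followed from it at a DFT level; ours, on the data set's geometries, are the bond orders and charges, at B3LYP-D3(BJ)/def2-SVP.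

Begin with the drawn structures. In the reactant, C4 carries an imino nitrogen and an amino nitrogen, and its third bond goes to N3. N3 bears a hydrogen and is bonded to C9, which is doubly bonded to C8, the carbon with the two methyl groups. In the product, C4 sits on C8, and N3 is doubly bonded to C9. Two bonds change as drawn: C4-C8 forms and N3-C4 breaks. Beside them, N3-C9 rises to a double bond and C8-C9 drops to a single bond. The atoms N3, C4, C8 and C9 are the reacting ones, so the transition state holds a ring of four atoms.

What would one say about the height without a computer? The forecaster reasoned that a shift through four centres is disfavoured by its orbitals, so it expected a costly step. The forecaster thought that the two nitrogens on C4 could share charge with the migrating carbon, and that this polarisation should take something off the cost. It expected the two methyl groups on C8 to add some of it back.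

The calculation gives a barrier in electronic energy at B3LYP-D3/TZVP in the gas phase (above the reactant as the data set optimised it on its own) that comes to 72.7 kcal/mol. On the height: the blind forecast of 46.0 kcal/mol for the barrier in electronic energy at B3LYP-D3/TZVP in the gas phase (above the reactant as the data set optimised it on its own) was 26.7 kcal/mol too low. Between the two sides the calculation finds a reaction energy of 5.0 kcal/mol in electronic energy at B3LYP-D3/TZVP in the gas phase (between the molecules of the two sides, each as the data set optimised it on its own). For the back reaction this leaves a 67.7 kcal/mol reverse barrier in electronic energy at B3LYP-D3/TZVP in the gas phase (above the product as the data set optimised it on its own).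

Next comes the geometry of the four-membered ring. The forecaster expected both bonds to be partial, with N3-C4 stretched beyond a normal single bond. It reasoned that C4-C8 should be the longer of the two, since bonds between two carbons are longer by nature and since it pictured cleavage running before bond making.

The saddle point of the calculation shows C4-C8 at 1.96 Å and N3-C4 at 1.56 Å at the transition state. On the forming bond: the forecast of 2.15 Å for C4-C8 was 0.19 Å too long. On the breaking bond: the forecast of 1.95 Å for N3-C4 was 0.39 Å too long.

How far has each bond changed at that one picture? A word on terms: by bond order is meant the Wiberg bond order in the IAO basis, by charge the IAO charge, at B3LYP-D3(BJ)/def2-SVP on the data set's geometries. The calculation finds a bond order of 0.51 for C4-C8 at the transition state and a bond order of 0.75 for N3-C4. As shares of the whole change, C4-C8 has made 55% of its change in bond order, and N3-C4 has made 29% of its change in bond order. Comparing the two: at the transition state, C4-C8 is further along than N3-C4. The forecaster's picture of cleavage running before bond making did not hold. The two bonds that change only in order show a bond order of 1.73 for N3-C9 at the transition state and a bond order of 1.09 for C8-C9. On the polarisation of the ring, the calculation assigns a charge of 0.32 e on C4, a charge of -0.17 e on N3 and a charge of -0.11 e on C8.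

That leaves the position of the transition state. On the measure for it: on average the two forming and breaking bonds stand at 42% of their change in bond order.

Answer: a barrier of 72.7 kcal/mol in electronic energy at B3LYP-D3/TZVP in the gas phase (above the reactant as the data set optimised it on its own); a central transition state.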